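`C[c:10]1[n:4][n:5][cH:1][n:11][n:9]1.COC(=O)[C:6](OC(C)=O)=[CH2:8]>>COC(=O)[C@:6]1(OC(C)=O)[C@@:10]2(C)[N:4]=[N:5][C@H:1]([N:11]=[N:9]2)[CH2:8]1`

`C[c:10]1[n:4][n:5][cH:1][n:11][n:9]1.CC[C:6](C(=O)OC)=[CH2:8]>>CC[C@@:6]1(C(=O)OC)[C@@:10]2(C)[N:4]=[N:5][C@H:1]([N:11]=[N:9]2)[CH2:8]1`

The pair shown is made of two reactions of a single class: each time, from left to right as drawn, a Diels-Alder reaction of an azine with an alkene or allene.

Both reactions have the same azine on the left-hand side, a six-membered ring of four nitrogen atoms and two carbon atoms. In this azine, C10 carries a methyl group and C1 a hydrogen atom. Beside it stands an alkene with a methylene end, C8, and a second alkene carbon, C6, which bears a methyl ester group. The right-hand side of each reaction is one bicyclic molecule holding every atom of the left-hand side. It has two bonds that the left-hand side lacks: C10-C6 and C1-C8 form, and C6 and C8 now bridge the two carbon atoms of the azine ring. No bond between two atoms is gone. C6-C8 drops to a single bond, N4-N5 and N9-N11 each rise to a double bond, and C10-N4, C10-N9, N5-C1 and N11-C1 each drop to a single bond. The one changed group stands on C6: the acetoxy member has an acetoxy group there, joined through oxygen, and the ethyl member has an ethyl group, joined through carbon. On the left-hand side this group sits on an alkene carbon, next to C8. On the right-hand side it sits on C6, an atom with a new bond, next to C10 and C8.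

For both members the reaction energy is taken between the separate, relaxed molecules of the two sides, right-hand side less left-hand side; the structures of reactants and products were optimised once, at B3LYP-D3(BJ)/def2-SVP, and both levels use them; lower means more negative or less positive, and a lower member is named only where the two differ by more than 1.0 kcal/mol; the four reaction energies are electronic energies, computed for the gas phase. At B3LYP-D3(BJ)/def2-SVP the acetoxy member shows a reaction energy of -20.6 kcal/mol, the ethyl member one of -18.6 kcal/mol, so that the acetoxy member lies 2.0 kcal/mol lower. The acetoxy member's reaction energy at B3LYP-D3(BJ)/def2-TZVP amounts to -13.9 kcal/mol, the ethyl member's to -12.1 kcal/mol; the difference comes to 1.8 kcal/mol, and the lower value belongs to the acetoxy member. The difference, the ethyl member's reaction energy less the acetoxy member's, is what a formal exchange would cost or give: the ethyl member's reaction forwards together with the acetoxy member's backwards. Putting B3LYP-D3(BJ)/def2-TZVP in place of B3LYP-D3(BJ)/def2-SVP shifts the acetoxy member's reaction energy by +6.7 kcal/mol and the ethyl member's by +6.5 kcal/mol; that takes the difference from +2.0 kcal/mol to +1.8 kcal/mol: a change of 0.2 kcal/mol. In this class, where 319 pairs of 277 reactions are counted, 0.6 kcal/mol is the median size of a difference's change, 5.9 kcal/mol that of a reaction energy's shift; in eight pairs out of ten the change is 1.2 kcal/mol or less; ranking is possible at B3LYP-D3(BJ)/def2-SVP for 233 pairs: at B3LYP-D3(BJ)/def2-TZVP the ranking comes out the same in 206, opposite in none, too close to call in 27; this pair is one of the pairs counted for the class. In the case of one more pair from this class, the difference at B3LYP-D3(BJ)/def2-SVP is kept as the estimate at B3LYP-D3(BJ)/def2-TZVP, with 1.2 kcal/mol either way covering eight cases out of ten; of the 233 ranked pairs the ranking survives in 206; one reaction energy alone shifts by 5.9 kcal/mol in the median, at least double the 0.6 kcal/mol of a difference; whether either level is right in itself, these counts do not say. The rule, applied to this pair, misses by 0.2 kcal/mol, within the 1.2 kcal/mol allowed; and the acetoxy member keeps the lower reaction energy from B3LYP-D3(BJ)/def2-SVP to B3LYP-D3(BJ)/def2-TZVP.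

How often such an estimate holds was counted on some computed cases of the class; for further cases it may hold less often.

For steps of this kind the more reliable ωB97M-V/def2-TZVP puts the reaction energy about 10 kcal/mol lower than B3LYP-D3(BJ)/def2-TZVP does.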